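Which bonds change in the step `CC(=O)OCc1cccc[c:3]1[N+:6]#[C-:2]>>CC(=O)OCc1cccc[c:3]1[C:2]#[N:6]`, and how high is its barrier?

C3-C2 forms and C3-N6 breaks. These two are the whole list of bond changes, and they share the atom C3. In the reactant, C3 is a carbon of the benzene ring, and it carries an isocyano group through N6. C2 is the terminal atom of that group. As drawn, N6 bears a formal positive charge and C2 a formal negative charge, and a triple bond joins the two. In the product, C3 carries a cyano group through C2, N6 is the terminal atom, and the formal charges are gone. A triple bond between C2 and N6 stands on both sides of the arrow, so the group is attached by its other end in the product. Reactant and product hold the same atoms and are isomers. The six-membered ring keeps all its carbons. The ring carbon next to C3 carries a methylene group, and an oxygen ties that methylene group to an acetyl group, which completes the ester side chain. Nothing in that side chain is labelled, and none of its bonds changes as drawn. The task of the step is therefore an exchange of partners at one ring carbon: C2 takes the place of N6 on C3.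

Energies are electronic, at B3LYP-D3(BJ)/def2-SVP; the barrier is counted from the minimum at the reactant end of the path; each number in a solvent rests on single points at the gas-phase geometries and is set against the gas phase; 0.5 kcal/mol or less counts as about the same. The calculation finds for this rearrangement a barrier of 41.8 kcal/mol in the gas phase. The conductor-like model raises the barrier by 0.3 kcal/mol in acetonitrile and raises it by 0.2 kcal/mol in toluene: both count as about the same as in the gas phase. The ring and the ester side chain appear unchanged on both sides of the arrow. SMD lowers the barrier by 0.3 kcal/mol in acetonitrile and lowers it by 0.1 kcal/mol in toluene: both count as about the same as in the gas phase. The two continuum models part most for acetonitrile: SMD gives a barrier 0.6 kcal/mol lower than the conductor-like model. In each drawn structure, C3 is bonded to exactly one of the atoms C2 and N6. By charge is meant the IAO charge. The labelled atoms are C3, the ring carbon, N6, the nitrogen of the isocyano group, and C2, its terminal carbon; at them C3-C2 forms and C3-N6 breaks. Signs aside, the labelled atoms bear about as much charge at the transition state as at the reactant end of the path. In every 100 steps computed alike whose labelled atoms bear about as much charge, signs aside, at the transition state, acetonitrile in the conductor-like model lowers the barrier in 54, raises it in 13 and leaves it about the same in 33: this step belongs to the 33 with about the same barrier; in SMD acetonitrile leaves this step's barrier about the same.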